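`COC/[C:2]([CH-:6][N+:5]#[C:1]C)=[N:7]\C`

Which bonds have to be made and broken among C1, N5, C6, C2 and N7 in `COC/[C:2]([CH-:6][N+:5]#[C:1]C)=[N:7]\C>>COC[c:2]1[cH:6][n:5][c:1](C)[n:7]1C`? As drawn, from left to right, this step is a ring closure of a C-imidoyl nitrile ylide to an imidazole. The one new bond is C1-N7, and it closes the ring. The other three changes lie in bonds that stay between the same atoms: C1-N5, C2-N7 and C6-C2 each change in order.

What does the reactant look like along these atoms? It is an open chain, running C1, N5, C6, C2, N7. C1 carries a methyl group and is joined to N5 by a triple bond. N5 bears the formal positive charge and is also bonded to C6. C6 carries one hydrogen and the formal negative charge, and a single bond joins it to C2. C2 bears the methoxymethyl group and a double bond to N7. N7 stands at the end of the chain and carries a methyl group.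

What sits at the two ends of the new bond? Each end holds a methyl group: one on C1, one on N7. The methoxymethyl group stays on C2, and its own bonds remain as drawn.

What is new in the product? It holds a five-membered ring of C1, N5, C6, C2 and N7, and its formal charges are gone. Written with alternating bonds, the ring has a double bond at C1-N5 in place of the triple bond, C2-N7 drops to a single bond, and C6-C2 rises to a double bond. N5 now bears its two ring neighbours alone, and N7 is bonded to C1, C2 and its methyl group.

Both barriers are electronic energies in the gas phase, counted from the reactant at its lowest located minimum, on geometries from B3LYP-D3(BJ)/def2-SVP. -0.4 kcal/mol: by so much this step's barrier moves from B3LYP-D3(BJ)/def2-SVP, 1.5 kcal/mol, to ωB97M-V/def2-TZVP, 1.1 kcal/mol. The 42 steps of its class computed alike show -0.5 kcal/mol in the median for that change, eight of ten between -0.9 kcal/mol and +1.0 kcal/mol: this step lies inside that span. Between B3LYP-D3(BJ)/def2-SVP and ωB97M-V/def2-TZVP the class's median move is small, -0.5 kcal/mol: on a next step of this class computed alike it is the allowance that counts: 1.5 kcal/mol around the barrier at B3LYP-D3(BJ)/def2-SVP with the median added, as in eight of ten or more of these steps. For this step the sum is 1.0 kcal/mol and the barrier at ωB97M-V/def2-TZVP 1.1 kcal/mol: 0.1 kcal/mol apart, within the allowance; with nothing added the two barriers lie 0.4 kcal/mol apart; this step is one of the 42 steps counted.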